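In `COC(=O)[C:1]#[N+:5][O-:7].C[C:6](C1CC1)=[S:8]>>COC(=O)[C:1]1=[N:5][O:7][C@:6](C)(C2CC2)[S:8]1` I have two new bonds to make, C1-S8 and O7-C6. S8-C6 drops to a single bond, and C1-N5 drops to a double bond. The sulfur ends on C1, the carbon with the ester group, and the oxygen ends on C6, the carbon with the methyl and cyclopropyl groups. The product has a five-membered ring of C1, N5, O7, C6 and S8. The step drawn here, read from left to right, is a 1,3-dipolar cycloaddition of a nitrile oxide to a thiocarbonyl group.

The saddle point, where the reacting atoms form a ring of five atoms, and the minima on both sides were all optimised at B3LYP-D3(BJ)/def2-SVP. Every other level I look at here is a single point on those geometries. What I want to know is plain. How high is the barrier, where do I count it from, and how far does the number differ from level to level?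

Unless something else is named, barriers are counted from the separated molecules and given in electronic energy, in the gas phase, at B3LYP-D3(BJ)/def2-SVP. The step shows a barrier that comes to 1.0 kcal/mol above the separated molecules, in electronic energy at B3LYP-D3(BJ)/def2-SVP in the gas phase. For the whole step, from the two starting molecules to the ring, the calculation has a reaction energy of -38.6 kcal/mol between the separate, relaxed molecules of the two sides, in electronic energy at B3LYP-D3(BJ)/def2-SVP in the gas phase.

Now the starting point. The two molecules meet as a complex on the way to the saddle point, and a chemist can count from there. That choice of start gives a barrier that comes to 10.0 kcal/mol above the complex of the two partners, in electronic energy at B3LYP-D3(BJ)/def2-SVP in the gas phase. Counted from the complex of the two partners the barrier in electronic energy at B3LYP-D3(BJ)/def2-SVP in the gas phase is 9.0 kcal/mol higher than counted from the separated molecules. The depth of the complex is no sharp number here: in a double-zeta basis close partners borrow each other's basis functions, and that lowers both the complex and the transition state by a few kcal/mol against the separated molecules.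

With both starting points in hand, I turn to the other levels. The next two share a basis set, and I take them one after the other. What does B3LYP/6-31G(d) give on these geometries? On those geometries the step shows a barrier that comes to 7.9 kcal/mol above the separated molecules, in electronic energy at B3LYP/6-31G(d)//B3LYP-D3(BJ)/def2-SVP in the gas phase. For the whole step it has a reaction energy of -33.9 kcal/mol between the separate, relaxed molecules of the two sides, in electronic energy at B3LYP/6-31G(d)//B3LYP-D3(BJ)/def2-SVP in the gas phase. In electronic energy in the gas phase, the change from B3LYP-D3(BJ)/def2-SVP to B3LYP/6-31G(d)//B3LYP-D3(BJ)/def2-SVP raises the barrier, counted from the separated molecules, by 6.9 kcal/mol.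

And what does M06-2X/6-31G(d) give? On the same geometries the step shows a barrier that comes to 5.0 kcal/mol above the separated molecules, in electronic energy at M06-2X/6-31G(d)//B3LYP-D3(BJ)/def2-SVP in the gas phase. Its figure for the whole step is a reaction energy of -48.9 kcal/mol between the separate, relaxed molecules of the two sides, in electronic energy at M06-2X/6-31G(d)//B3LYP-D3(BJ)/def2-SVP in the gas phase. In electronic energy in the gas phase, the change from B3LYP-D3(BJ)/def2-SVP to M06-2X/6-31G(d)//B3LYP-D3(BJ)/def2-SVP raises the barrier, counted from the separated molecules, by 4.0 kcal/mol.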